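Start with what can be read off the drawing: `COC(=O)[CH:4]=[N+:1]=[N-:7].CC[C:5]#[CH:8]>>CC[C:5]1=[CH:8][C@H:4](C(=O)OC)[N:1]=[N:7]1`. C4 carries the ester group and one hydrogen, and it is bonded to N1, which bears the formal positive charge; N7, at the end of that chain, bears the negative one. In the alkyne, C5 carries the ethyl group and C8 carries a hydrogen. Two bonds must form, C4-C8 and N7-C5. C4-N1 drops to a single bond, and C8-C5, triple on the left, is double on the right. The product as drawn is a five-membered ring, closed through both new bonds.

As drawn, from left to right, this step is a 1,3-dipolar cycloaddition of a diazo compound to an alkyne.

How high is the barrier of this step? And what has to be settled before that question has an answer: which kind of energy, counted from where, by which method, in which medium? First the terms: the setting, unless another is named: electronic energy, ωB97M-V/def2-TZVP//B3LYP-D3(BJ)/def2-SVP, the gas phase, with a barrier measured from the separated molecules. In those terms the calculation finds a 19.5 kcal/mol barrier at ωB97M-V/def2-TZVP//B3LYP-D3(BJ)/def2-SVP in the gas phase, in electronic energy, above the separated molecules.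

Does that number survive a change in the kind of energy? The first stop on the way is a 20.3 kcal/mol barrier at ωB97M-V/def2-TZVP//B3LYP-D3(BJ)/def2-SVP in the gas phase, in electronic energy with zero-point energy, above the separated molecules. The enthalpy of activation is the enthalpy difference between the transition state and the starting molecules, the heat taken up at constant pressure in reaching the saddle point. For this step the value is a 20.0 kcal/mol barrier at ωB97M-V/def2-TZVP//B3LYP-D3(BJ)/def2-SVP in the gas phase, in enthalpy, above the separated molecules. What about free energy? Here the saddle point stands at a 32.1 kcal/mol barrier at ωB97M-V/def2-TZVP//B3LYP-D3(BJ)/def2-SVP in the gas phase, in free energy (harmonic, 1 atm), above the separated molecules. The low modes are a further choice, and their treatment gives a 33.1 kcal/mol barrier at ωB97M-V/def2-TZVP//B3LYP-D3(BJ)/def2-SVP in the gas phase, in free energy (low modes after Grimme, 1 atm), above the separated molecules. And the standard state? On the other standard state the harmonic treatment gives a 30.2 kcal/mol barrier at ωB97M-V/def2-TZVP//B3LYP-D3(BJ)/def2-SVP in the gas phase, in free energy (harmonic, 1 M), above the separated molecules. With both choices made, the step has a 31.2 kcal/mol barrier at ωB97M-V/def2-TZVP//B3LYP-D3(BJ)/def2-SVP in the gas phase, in free energy (low modes after Grimme, 1 M), above the separated molecules.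

Is the bare electronic barrier tied to the method? One set of structures, the saddle point and the minima on both sides as optimised at B3LYP-D3(BJ)/def2-SVP, gives a barrier in electronic energy above the separated molecules in the gas phase of 15.7 kcal/mol at B3LYP-D3(BJ)/def2-SVP, 18.3 kcal/mol at B3LYP-D3(BJ)/def2-TZVP, 18.9 kcal/mol at ωB97X-D/def2-SVP and 19.5 kcal/mol at ωB97M-V/def2-TZVP. Measured against the level of the geometry, from B3LYP-D3(BJ)/def2-SVP to B3LYP-D3(BJ)/def2-TZVP//B3LYP-D3(BJ)/def2-SVP the barrier, counted from the separated molecules, rises by 2.6 kcal/mol; both barriers are in electronic energy in the gas phase. A second comparison keeps the basis set of the geometry: from B3LYP-D3(BJ)/def2-SVP to ωB97X-D/def2-SVP//B3LYP-D3(BJ)/def2-SVP the barrier, counted from the separated molecules, rises by 3.2 kcal/mol; both barriers are in electronic energy in the gas phase.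

What does a surrounding continuum do to the barrier? For one solvent, going from the gas phase to a conductor-like polarizable continuum model of acetonitrile at B3LYP-D3(BJ)/def2-SVP, in electronic energy, raises the barrier, counted from the separated molecules, by 2.2 kcal/mol. With a second model of that solvent, going from the gas phase to the SMD (solvation model based on density) continuum model of acetonitrile at B3LYP-D3(BJ)/def2-SVP, in electronic energy, raises the barrier, counted from the separated molecules, by 1.3 kcal/mol. For the other solvent, going from the gas phase to a conductor-like polarizable continuum model of toluene at B3LYP-D3(BJ)/def2-SVP, in electronic energy, raises the barrier, counted from the separated molecules, by 1.2 kcal/mol. With its second model, going from the gas phase to the SMD (solvation model based on density) continuum model of toluene at B3LYP-D3(BJ)/def2-SVP, in electronic energy, moves the barrier, counted from the separated molecules, by 0.6 kcal/mol: the two values count as about the same.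

Where does the step lead?

The step has a reaction energy of -40.0 kcal/mol at B3LYP-D3(BJ)/def2-SVP in the gas phase, in electronic energy, between the minima at the two ends of the path.

The step shows a reaction energy of -44.5 kcal/mol at ωB97M-V/def2-TZVP//B3LYP-D3(BJ)/def2-SVP in the gas phase, in electronic energy, between the minima at the two ends of the path.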